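Let us start with what the drawing gives us. Here is the methyl case: `Fc1ccc([N:5]=[N+:3]=[N-:8])cc1.C[C:4]#[CH:1]>>C[c:4]1[n:5](-c2ccc(F)cc2)[n:3][n:8][cH:1]1`. The azide `[N-:8]=[N+:3]=[N:5]c1ccc(F)cc1` carries a fluorophenyl ring on N5, and the alkyne `[CH:1]#[C:4]C` has its methyl group on C4 and a hydrogen on C1. Two bonds form, N5-C4 and N8-C1. Now we change one thing: the alkyne becomes `[CH:1]#[C:4]c1cccs1`, with a 2-thienyl ring on C4 in place of the methyl group. The azide stays as it is. The varied group sits directly on C4, an atom that gains a bond.

What would one expect from the structures alone? The forecaster reasoned that a 2-thienyl ring conjugated with the alkyne would narrow both frontier gaps. It expected a methyl group to offer no such conjugation. The forecaster pictured partial radical and cationic character at C4 in the transition state, and it thought a conjugating ring would spread that character out. The forecaster argued that conjugation would also stabilise the separated alkyne slightly, and that part of the gain would be spent before the transition state. It judged that this price would trim the electronic advantage and would leave its direction intact. The forecaster concluded that the 2-thienyl member would have the lower barrier, and it guessed a size for the gap.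

Unless the sentence names something else, read every energy as electronic energy at ωB97M-V/def2-TZVP on geometries from B3LYP-D3(BJ)/def2-SVP in the gas phase and every barrier as measured from the separated molecules. The blind forecast that the 2-thienyl member would have the lower barrier holds: the barrier in electronic energy above the separated molecules at ωB97M-V/def2-TZVP//B3LYP-D3(BJ)/def2-SVP in the gas phase for the methyl member, 20.3 kcal/mol, is higher than that for the 2-thienyl member, 18.9 kcal/mol. On the size of the gap, the blind forecast of 2.0 kcal/mol for the gap by which the 2-thienyl member would lie below the other, both barriers taken in electronic energy above the separated molecules at ωB97M-V/def2-TZVP//B3LYP-D3(BJ)/def2-SVP in the gas phase, came out 0.6 kcal/mol too large, which counts as a hit. Between the two members, the barrier in electronic energy above the separated molecules at ωB97M-V/def2-TZVP//B3LYP-D3(BJ)/def2-SVP in the gas phase of the 2-thienyl member lies 1.4 kcal/mol below that of the methyl member.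

Now we look at each transition state, where the reacting atoms form a ring of five atoms. The group stands on C4. The bond to ask about next is N5-C4, and then N8-C1 at the other end of the alkyne. The bond orders are of Wiberg's kind, in the IAO basis, at B3LYP-D3(BJ)/def2-SVP. For these two forming bonds, the two members are about the same in the mean share of their change in bond order that the two forming bonds have made, the share of its change in bond order that N5-C4 has made and the share of its change in bond order that N8-C1 has made, all at the transition state. As for the position along the path, the transition state is early in both members. How evenly do the two forming bonds move in each member? The synchronicity at the transition state of the methyl member, 0.85, is larger than that at the transition state of the 2-thienyl member, 0.76.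

The step ends at `Cc1cnnn1-c1ccc(F)cc1` for the methyl member and at `Fc1ccc(-n2nncc2-c2cccs2)cc1` for the 2-thienyl member, each with a five-membered ring of three nitrogens and two carbons. The reaction energy in electronic energy between the separate, relaxed molecules of the two sides at ωB97M-V/def2-TZVP//B3LYP-D3(BJ)/def2-SVP in the gas phase for the methyl member, -70.7 kcal/mol, and that for the 2-thienyl member, -70.9 kcal/mol, are about the same. We close with the second pair of barriers: the barrier in electronic energy above the separated molecules at B3LYP-D3(BJ)/def2-SVP in the gas phase for the methyl member, 14.3 kcal/mol, is higher than that for the 2-thienyl member, 12.0 kcal/mol.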